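How far along its path does the saddle point of the step `O=[C:7]=[CH:3]Br.COC(=O)[CH:5]=[O:2]>>COC(=O)[C@@H:5]1[C@H:3](Br)[C:7](=O)[O:2]1` lie, and where does that place the step among its like?

Two bonds have to be made: C3-C5, which joins the ketene carbon that carries bromine to the aldehyde carbon, and C7-O2, which joins the carbonyl carbon of the ketene to the aldehyde oxygen. Two further bonds change as drawn: C3-C7 drops to a single bond, and C5-O2 drops to a single bond. No bond breaks in the drawing, and each pair of atoms joined on the left is still joined on the right.

As drawn, from left to right, this step is a [2+2] cycloaddition of a ketene with a carbonyl compound to a beta-lactone.

The ketene partner is bromoketene. Its reacting chain runs from the terminal oxygen through C7 to C3. C7 carries nothing beyond that oxygen and C3, and it has a double bond on each side. C3 carries one bromine and one hydrogen, so the halogen sits directly on a carbon that gains a new bond to carbon.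

The carbonyl partner is methyl glyoxylate. C5 carries one hydrogen and a methyl ester group, attached through the ester carbonyl carbon, so the aldehyde group and the ester group stand side by side. O2 carries nothing but C5.

In the product, C3, C7, O2 and C5 make up a four-membered ring. O2 is the ring oxygen, bonded to both C5 and C7. C7 remains a carbonyl carbon, with its oxygen outside the ring, and this carbonyl group and O2 form the lactone. C3 and C5 are neighbours in the ring and both are stereocentres as drawn. C3 keeps its bromine and its hydrogen, and C5 keeps its hydrogen and the ester group. The ester group therefore stands on the ring carbon next to the one that bears bromine, and the bromine-bearing carbon lies next to the lactone carbonyl.

The question now comes down to the two new bonds, C3-C5 and C7-O2: how much of each exists at the saddle point, and how that compares with other steps of the class.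

At B3LYP-D3(BJ)/def2-SVP in the gas phase: electronic energies, counted from the complex of the two partners; a bond's progress is the share made of its change in Wiberg bond order between the path's two ends. 19.9 kcal/mol up to the saddle point, -31.1 kcal/mol from end to end of the path. The saddle point in numbers: C3-C5 2.26 Å (bond order 0.28) and C7-O2 1.90 Å (bond order 0.35). On the mean the two forming bonds have come 31% of their way at the saddle point; the 342 steps of its class computed alike show a median of 34%, eight of ten between 29% and 41%: this step lies inside that span. Up to a reaction energy of -30.7 kcal/mol, their median, these steps make up the more downhill half, with saddle points at a median of 32%; the other half at 36%: 4 points apart, the more downhill half the less far along, but step by step the tie is weak (a correlation of +0.33 between reaction energy and progress; under +0.50): in this class the two halves do not part clearly; this step is of the more downhill half. Its class beside two others computed alike, in the order of their median reaction energies; each gives that median and the median of how far the bonds have come at the saddle points: 205 steps of the kind a 1,3-dipolar cycloaddition of a nitrile sulfide to an alkyne: -75.4 kcal/mol, 18%; this step's own class, 342 steps: -30.7 kcal/mol, 34%; 152 steps of the kind a [1,5]-sigmatropic shift of a silyl group around a cyclopentadiene ring: +1.4 kcal/mol, 51%. Within 7 points of the median of this step's class: there lie eight of ten or more of its steps, and so much a next step of the class has to allow for.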